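How high is the barrier for this step, and how long are its two changing bonds at the transition state?

Let us begin with what the forecaster could see, and what it could not. It had the structures, the bonds that change, the level and the medium; it had none of the calculation's numbers. Here is the step as drawn: `c1(ccccc1)N(C1=NN([C@]2([C@H]3[C@H]([N:9](CCC[CH2:3][Br:2])[C@H](c4c(cccc4)Cl)[C@@H]2CCC3)c2c(cccc2)Cl)S1)C(=O)CC)C(=O)CC>>N1=C(S[C@]2(N1C(=O)CC)[C@H]1[C@H]([N+:9]3([CH2:3]CCC3)[C@H](c3ccccc3Cl)[C@@H]2CCC1)c1c(Cl)cccc1)N(C(CC)=O)c1ccccc1.[Br-:2]`

What happens here is a displacement of bromide by an amine of the same chain, which closes a ring.

Read the drawing slowly. In the reactant, N9 is a ring nitrogen with three carbon neighbours. One of those neighbours opens a chain of four carbons, and the terminal carbon C3 carries Br2. The two ring carbons beside N9 each carry a chlorophenyl group. N9-C3 forms and C3-Br2 breaks. The product holds a new five-membered ring around a positively charged nitrogen, beside a bromide ion.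

From these structures the forecaster reasoned that a neutral reactant turning into an ion pair would be costly in the gas phase. It thought the growing charge separation would find help only in the pull between bromide and the ammonium centre and in some polarisation of the large molecule. The ring closure was expected to bend the attack out of line. It judged that a fourth bond to N9 would be costly next to the two aryl-bearing carbons. It reasoned that the lone pair of N9 would remain a decent nucleophile and that C3 would be open to attack. The forecaster concluded on one figure for the barrier from this balance. It expected C3-Br2 to be stretched at the transition state and N9-C3 to be unfinished there; it reasoned that the ring constraint would keep the new bond from being shorter.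

Now for the calculation. The source of both energies and geometries is the neural network potential OrbMol v2. For the energies, the zero is the path's first minimum, in gas-phase electronic energy.

The step as drawn carries a reaction energy of 6.4 kcal/mol from start to end of the path, where the products lie together as an ion pair. For the climb itself, the calculation arrives at a barrier of 34.4 kcal/mol. The blind guess of 27.0 kcal/mol for the barrier lies 7.4 kcal/mol under the calculated value. The barrier is that of one starting conformer.

Next, the bonds. Bond orders are of Wiberg's kind, from GFN2-xTB. The saddle point shows N9-C3 with a bond order of 0.36 in the transition structure beside C3-Br2 with a bond order of 0.49.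

Now the lengths, taking the new bond to nitrogen. The product has N9-C3 measuring 1.52 Å in the path's last minimum, and the optimised saddle point shows an N9-C3 length of 2.03 Å at the saddle. The guess of 2.08 Å for N9-C3 is 0.05 Å longer than the calculated value.

That leaves the bond to bromine. The reactant has a C3-Br2 separation of 1.95 Å in the path's first minimum, and the saddle point has a C3-Br2 separation of 2.58 Å at the saddle point. The forecast of 2.50 Å for C3-Br2 is 0.08 Å shorter than the calculated value. The potential imitates ωB97M-V with def2-TZVPD. The uphill reaction energy belongs to the gas phase. A polar solvent stabilises the ammonium and bromide ions, and there such a ring closure runs downhill.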